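Groups on and next to the reacting atoms, straight from the drawing: `[BH3-:6][NH3+:1].c1ccc(/[CH:5]=[N:8]/c2ccoc2)cc1>>[BH2:6][NH2:1].c1ccc([CH2:5][NH:8]c2ccoc2)cc1`. The step drawn here, read from left to right, is a transfer of two hydrogens from an amine borane to an imine.

On the left stands the amine borane. B6 and N1 are bonded to each other, and the drawing puts a formal negative charge on B6 and a formal positive charge on N1. B6 carries three hydrogens, one of them H6. N1 also carries three hydrogens, one of them H1. Neither atom bears a carbon group; this molecule has no carbon at all.

The imine has its double bond between C5 and N8. C5 carries one hydrogen and a phenyl ring. N8 carries no hydrogen, and its one substituent is a furan ring, attached through a ring carbon that is not a neighbour of the ring oxygen. The phenyl ring has six carbons. The furan ring has five atoms, four carbons and one oxygen. No atom of either ring is labelled in the reaction.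

Two bonds break, H1-N1 and B6-H6, both in the amine borane. Two bonds form, H1-N8 and H6-C5, one at each end of the imine's double bond. C5-N8 drops to a single bond.

New in the organic product are the hydrogens the former H6 on C5, which now bears two hydrogens, and the former H1 on N8. In the other product, B6 and N1 are still bonded, each bears two hydrogens, and the drawing shows neither with a formal charge.

Gas phase, electronic energies, barriers from the separated molecules; the geometries come from B3LYP-D3(BJ)/def2-SVP. This step's barrier is 5.5 kcal/mol at B3LYP-D3(BJ)/def2-SVP and 11.1 kcal/mol at ωB97M-V/def2-TZVP: it moves by +5.6 kcal/mol. Eight of ten of the 52 steps of its class computed alike show a move between +6.5 kcal/mol and +8.6 kcal/mol, with a median of +7.1 kcal/mol: this step lies under the lower end of that span. Add the class's median to a barrier at B3LYP-D3(BJ)/def2-SVP: in eight of ten or more of these steps the sum lay within 1.5 kcal/mol of the barrier at ωB97M-V/def2-TZVP; on a next step of the class allow for as much. For this step the sum is 12.6 kcal/mol and the barrier at ωB97M-V/def2-TZVP 11.1 kcal/mol: 1.5 kcal/mol apart, within the allowance; that allowance is the span's longer side: a step can lie beyond the nearer end of the span and within the allowance; with nothing added the two barriers lie 5.6 kcal/mol apart; this step is itself among the 52 steps counted.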